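`CC[C:4](C(=O)OC)=[N+:7]=[N-:2].FC(F)[C:8]#[CH:9]`

I start with the diazo carbon, C4, and what it carries. In `CCC(=[N+]=[N-])C(=O)OC` it bears an ester group and an ethyl group. In `COC(=O)C(=[N+]=[N-])S(C)(=O)=O` it bears the same ester group and a methylsulfonyl group. The partner in both cases is `[CH:9]#[C:8]C(F)F`, with a difluoromethyl group on C8 and a hydrogen on the terminal carbon C9. I write out the ethyl case with its labels: `CC[C:4](C(=O)OC)=[N+:7]=[N-:2].FC(F)[C:8]#[CH:9]>>CC[C@@:4]1(C(=O)OC)[N:7]=[N:2][CH:9]=[C:8]1C(F)F`. Two bonds form, C4-C8 and N2-C9. C4, C8, C9, N2 and N7 make up a five-membered ring in the product. One group differs between my two reactions. It sits directly on C4, an atom that gains a bond.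

One would expect the difluoromethyl group to pull electron density out of the triple bond. The forecaster reasoned that the filled orbital of the diazo compound should donate into the empty orbital of the alkyne. It reasoned that the reaction should go fastest with the most electron-rich diazo carbon. In the ethyl member the ethyl group would give back some of what the ester group takes. In the methylsulfonyl member two strong acceptors would pull the filled orbital down and leave less charge to flow toward C8. The forecaster expected the ethyl member to have the lower barrier and guessed a size for the gap.

Here the level is ωB97M-V/def2-TZVP//B3LYP-D3(BJ)/def2-SVP in the gas phase, energies are told in electronic energy and a barrier is measured from the separated molecules, save where something else is named. The blind forecast that the ethyl member would have the lower barrier holds: the barrier in electronic energy above the separated molecules at ωB97M-V/def2-TZVP//B3LYP-D3(BJ)/def2-SVP in the gas phase for the ethyl member, 14.1 kcal/mol, is lower than that for the methylsulfonyl member, 17.6 kcal/mol. On the size of the gap, the blind forecast of 3.0 kcal/mol for the gap by which the ethyl member would lie below the other, both barriers taken in electronic energy above the separated molecules at ωB97M-V/def2-TZVP//B3LYP-D3(BJ)/def2-SVP in the gas phase, came out 0.5 kcal/mol too small, which counts as a hit.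

Now the step between the two members: the barrier in electronic energy above the separated molecules at ωB97M-V/def2-TZVP//B3LYP-D3(BJ)/def2-SVP in the gas phase of the ethyl member lies 3.5 kcal/mol below that of the methylsulfonyl member. A second pair of barriers belongs beside it: the barrier in electronic energy above the separated molecules at B3LYP-D3(BJ)/def2-SVP in the gas phase for the methylsulfonyl member, 9.7 kcal/mol, and that for the ethyl member, 9.3 kcal/mol, are about the same.

I go to the transition states now, one bond at a time. The charges are IAO charges and the bond orders are of Wiberg's kind, in the IAO basis, at B3LYP-D3(BJ)/def2-SVP. The changed group sits on C4. The bond to ask about is C4-C8, with N2-C9 as its partner. C4-C8 and N2-C9 are about equally far along at the transition state of the ethyl member. At the transition state of the methylsulfonyl member, N2-C9 and C4-C8 are about equally far along. The two members are about the same in the share of its change in bond order that C4-C8 has made, the share of its change in bond order that N2-C9 has made and the charge on C9, all at the transition state. The transition state is early in both members.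

I look at where the step ends, in the five-membered ring: the reaction energy in electronic energy between the separate, relaxed molecules of the two sides at ωB97M-V/def2-TZVP//B3LYP-D3(BJ)/def2-SVP in the gas phase for the ethyl member, -52.7 kcal/mol, is lower than that for the methylsulfonyl member, -50.5 kcal/mol.

I commit to the charges on the reacting atoms next. C4 is the atom that holds the changed group: the charge on C4 at the transition state of the methylsulfonyl member, -0.27 e, is more negative than that at the transition state of the ethyl member, -0.02 e. Its new partner C8 comes next: the charge on C8 at the transition state of the methylsulfonyl member, -0.08 e, is more positive than that at the transition state of the ethyl member, -0.11 e. Then I go to the other end, N2: the charge on N2 at the transition state of the methylsulfonyl member, -0.01 e, is more positive than that at the transition state of the ethyl member, -0.05 e.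

Does the charge on N2 go along with the barrier in this pair?

In this pair the lower barrier in electronic energy above the separated molecules at ωB97M-V/def2-TZVP//B3LYP-D3(BJ)/def2-SVP in the gas phase goes with the more negative charge on N2 at the transition state.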